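What exactly happens to this amide, and what should I allow for when I read its barrier? Let us take it slowly, starting with the groups on the reacting atoms in `C[C:7]([C:3](=[O:8])[NH2:6])=[C:1](C)C>>C[C:7](=[C:3]=[O:8])[C:1](C)(C)[NH2:6]`. On the left, the carbonyl carbon C3 carries the amino nitrogen N6 and the oxygen O8, and these make up the primary amide group. Next to C3 stands C7, which bears one methyl group and a double bond to C1. C1 bears two methyl groups and no hydrogen. All of this is one reaction step, from the amide on the left to the ketene on the right. Steps of two public data sets, computed anew, with the same pattern of forming, breaking and order-changing bonds between the same elements make up its class. Now read across the arrow, bond by bond, keeping to the five labelled atoms C1, C3, C7, N6 and O8. The C3-N6 bond breaks and the C1-N6 bond forms, and those are the only two bonds that appear or vanish in the drawing. Both C3 and C1 are bonded to C7, so the amino group changes its carbon across that one atom, with both of its hydrogens still on N6. The C7-C1 bond drops to a single bond. The C3-C7 bond rises to a double bond. The C3-O8 bond is drawn double on both sides of the arrow. What is new on the right is the ketene: C3 now bears double bonds to C7 and O8 and nothing else, and C1 now bears N6, its two methyl groups and C7. C7 keeps its methyl group. Neither molecule as drawn holds a ring. At the saddle point, four of the five labelled atoms form a ring, and the C3-O8 bond, which changes only in its computed order, lies outside it. Both barriers are electronic energies in the gas phase, counted from the minimum at the reactant end of the path, on geometries from B3LYP-D3(BJ)/def2-SVP. Between M06-2X/def2-TZVP and ωB97M-V/def2-TZVP this step's barrier moves by -1.8 kcal/mol: from 59.7 kcal/mol to 57.9 kcal/mol. Of its class 181 steps are computed alike: for them that move has a median of -1.5 kcal/mol, and eight of ten lie between -2.2 kcal/mol and -0.9 kcal/mol: this step lies inside that span. In eight of ten or more of these steps the class's median, added to the barrier at M06-2X/def2-TZVP, gave the barrier at ωB97M-V/def2-TZVP to within 0.7 kcal/mol: on a next step of the class computed alike allow for that much. On this step itself 59.7 kcal/mol with the median added gives 58.2 kcal/mol, 0.3 kcal/mol from the 57.9 kcal/mol at ωB97M-V/def2-TZVP: within that allowance; taken as it is, the barrier at M06-2X/def2-TZVP misses that at ωB97M-V/def2-TZVP by 1.8 kcal/mol; this step is itself among the 181 steps counted.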